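`C[N:9]1[C:8](=[O:1])[C:6](=O)[C:7](Cl)=[C:4]1c1c(F)c(F)c(F)c(F)c1F>>C/[N:9]=[C:4](\c1c(F)c(F)c(F)c(F)c1F)[C:7](Cl)=[C:6]=O.[C-:8]#[O+:1]`

`CC(=O)c1ccc([C:4]2=[C:7](Cl)[C:6](=O)[C:8](=[O:1])[N:9]2C)cc1>>CC(=O)c1ccc(/[C:4]([C:7](Cl)=[C:6]=O)=[N:9]\C)cc1.[C-:8]#[O+:1]`

Each of the two reactions drawn here, read from left to right, is a loss of carbon monoxide from a pyrrole-2,3-dione to an imidoylketene.

One group separates the two reactants, the group on C4: a pentafluorophenyl ring in the pentafluorophenyl member, a 4-acetylphenyl ring in the 4-acetylphenyl member. In the pentafluorophenyl member all five free positions of that benzene ring carry fluorine. In the 4-acetylphenyl member the ring carries one acetyl group, in the para position to the bond to C4, and hydrogens elsewhere. The rest of the two molecules is identical. Each reactant is built on a five-membered ring of one nitrogen and four carbons. Around it run N9, which bears a methyl group, then C8, a carbonyl carbon double-bonded to O1, then C6, a second carbonyl carbon, then C7, which bears a chlorine atom, then C4, which is double-bonded to C7 and bonded back to N9. In both members two bonds break, N9-C8 and C8-C6, and no new bond between separate atoms forms. These two breaks release C8 and O1 as carbon monoxide and open the ring. N9-C4 rises to a double bond, C7-C4 drops to a single bond, C6-C7 rises to a double bond, and C8-O1 rises to a triple bond. C4 is an end of neither breaking bond; it is bonded directly to N9, an end of N9-C8, and the changed group stands on C4. The products of each member are carbon monoxide and an imidoylketene, which carries the changed group on C4 and the chlorine atom on C7.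

The two barriers have the same kind of zero: the reactant at its lowest located minimum; the geometries come from the gas phase for both media; all barriers here are electronic energies from one level, B3LYP-D3(BJ)/def2-SVP; a gap is called only where it is larger than 1.0 kcal/mol.

In the gas phase the calculation gives 48.2 kcal/mol for the pentafluorophenyl member and 50.4 kcal/mol for the 4-acetylphenyl member; the pentafluorophenyl member's is the lower by 2.2 kcal/mol.

For the pentafluorophenyl member the barrier in a conductor-like polarizable continuum model of acetonitrile is 53.1 kcal/mol, for the 4-acetylphenyl member it is 55.7 kcal/mol: the pentafluorophenyl member has the lower barrier, by 2.6 kcal/mol.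

The change from the gas phase to the conductor-like model of acetonitrile moves the pentafluorophenyl member's barrier by +4.9 kcal/mol and the 4-acetylphenyl member's by +5.3 kcal/mol; the gap between the two, counted as the 4-acetylphenyl member's barrier less the pentafluorophenyl member's, changes from +2.2 kcal/mol to +2.6 kcal/mol, by 0.4 kcal/mol.

For the 202 pairs counted in this class, which 139 reactions make up, a barrier's move has a median size of 5.0 kcal/mol, a gap's move one of 0.7 kcal/mol, and eight of ten gaps move by no more than 1.6 kcal/mol; among the 139 pairs with a called gap in the gas phase the order is the same in the conductor-like model of acetonitrile for 125, the other way round for none and too close to call for 14; this pair is one of those counted.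

If a further pair of this class is in question, the gap in the gas phase carries over to the conductor-like model of acetonitrile as it is, within 1.6 kcal/mol in eight cases of ten; a barrier by itself moves by 5.0 kcal/mol in the median, at least twice as far as a gap (0.7 kcal/mol); these numbers are on the change of medium alone, not on how true the continuum model is.

For this pair the gap's move is 0.4 kcal/mol: within the 1.6 kcal/mol that covers eight cases of ten; and the order stands: the lower barrier is the pentafluorophenyl member's in the gas phase and in the conductor-like model of acetonitrile.

How often such an estimate holds was counted on some computed cases of the class; for further cases it may hold less often.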